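Which bonds have to be made and broken here? Look at the reaction as drawn, `CC[C:5](N)([N:4]=[C:1]=O)[C:8](=O)O>>CC/[C:5](N)=[N:4]\[C:1](=O)[C:8](=O)O`: C8-C1 forms and C8-C5 breaks. Its class: steps of two public data sets, computed anew, in which bonds between the same elements form, break and change their order in the same pattern.

Let us take the reactant atom by atom. What do you see at C5? It is a saturated carbon with four different groups on it: an ethyl group, an amino group, N4 and the carboxylic acid carbon C8. N4 belongs to an isocyanate group, in which N4 is doubly bonded to C1 and C1 is doubly bonded to an oxygen. C8 carries the carbonyl oxygen and the hydroxyl group of the acid. The molecule is an open chain, and you will find no formal charge on any of its atoms.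

Now, what has to happen to these atoms? C8 leaves C5 and attaches to C1, the middle carbon of the isocyanate group. The carboxylic acid group stays whole: C8 keeps both of its oxygens and exchanges one carbon partner for another. Which other bonds have to change? Two, both at N4. C5-N4 rises to a double bond, and C1-N4 drops to a single bond. No hydrogen changes its atom in this step, and the ethyl and amino groups stay on C5.

In the product C5 is an amidine carbon with its ethyl and amino groups and the double bond to N4, and C1 is a carbonyl carbon bearing N4 and the carboxylic acid group. And at the saddle point? There C5, N4, C1 and C8 form a ring of four atoms.

Barriers from the minimum at the reactant end of the path, in electronic energy, in the gas phase, on geometries optimised at B3LYP-D3(BJ)/def2-SVP. At B3LYP/def2-SVP this step's barrier is 56.5 kcal/mol, at B3LYP-D3(BJ)/def2-SVP 56.5 kcal/mol: a move by 0.0 kcal/mol. Of its class 135 steps are computed alike: for them that move has a median of -0.6 kcal/mol, and eight of ten lie between -1.4 kcal/mol and +0.3 kcal/mol: this step lies inside that span. In eight of ten or more of these steps the class's median, added to the barrier at B3LYP/def2-SVP, gave the barrier at B3LYP-D3(BJ)/def2-SVP to within 0.9 kcal/mol: on a next step of the class computed alike allow for that much. For this step the sum is 55.9 kcal/mol and the barrier at B3LYP-D3(BJ)/def2-SVP 56.5 kcal/mol: 0.6 kcal/mol apart, within the allowance; with nothing added the two barriers lie 0.0 kcal/mol apart; this step is one of the 135 steps counted.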